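Look at what is drawn before you think about any energy. Here is the reaction with the dimethoxyboryl group in place: `CC[C:6]#[N+:4][N-:2]C.COB(OC)[C:3]#[CH:1]>>CC[c:6]1[n:4][n:2](C)[c:3](B(OC)OC)[cH:1]1`. On the left stands `CC[C:6]#[N+:4][N-:2]C`, with an ethyl group on C6 and a methyl group on N2. Its partner is the alkyne `[CH:1]#[C:3]B(OC)OC`, with a hydrogen on C1 and the dimethoxyboryl group on C3. Two bonds form, C6-C1 and N2-C3, and the product `CC[c:6]1[cH:1][c:3](B(OC)OC)[n:2](C)[n:4]1` has a five-membered ring made of N2, N4, C6, C1 and C3.

Now make the one change. Take away the dimethoxyboryl group and put a tert-butyl group on C3, and you have the alkyne `[CH:1]#[C:3]C(C)(C)C`; the ethyl and methyl groups stay as they were. Where does the change sit? Directly on a reacting atom: C3 is one end of the new bond N2-C3.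

You can now put three questions to the pair. What happens to the barrier? What happens at the atoms of the two new bonds at the transition state? And where does the step end?

Start with the barrier. The setting, unless another is named: electronic energy, ωB97M-V/def2-TZVP//B3LYP-D3(BJ)/def2-SVP, the gas phase, with a barrier measured from the separated molecules. In the calculation, going from the tert-butyl member to the dimethoxyboryl member lowers the barrier in electronic energy above the separated molecules at ωB97M-V/def2-TZVP//B3LYP-D3(BJ)/def2-SVP in the gas phase by 7.9 kcal/mol, from 8.6 kcal/mol to 0.7 kcal/mol. A second pair of barriers stands beside these: the barrier in electronic energy above the separated molecules at B3LYP-D3(BJ)/def2-SVP in the gas phase for the tert-butyl member, 4.6 kcal/mol, is higher than that for the dimethoxyboryl member, -3.5 kcal/mol.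

Now put the two transition states side by side. By bond order is meant the Wiberg bond order in the IAO basis, by charge the IAO charge, at B3LYP-D3(BJ)/def2-SVP. As for the place on the path, the transition state is early in both members. How far have C6-C1 and N2-C3 come? Here the two members are about the same in the mean share of their change in bond order that the two forming bonds have made and the charge on C6, all at the transition state. And how evenly do the two bonds change? In the computed structures, the synchronicity at the transition state of the dimethoxyboryl member, 0.68, is smaller than that at the transition state of the tert-butyl member, 0.79.

Turn to the atoms. The changed group stands on C3, and that atom comes next. The charge on C3 at the transition state of the dimethoxyboryl member, -0.14 e, is more negative than that at the transition state of the tert-butyl member, -0.02 e. What about N2, the atom that meets C3? The charge on N2 at the transition state of the tert-butyl member, -0.26 e, is more negative than that at the transition state of the dimethoxyboryl member, -0.22 e. And C1, at the other end of the triple bond? The charge on C1 at the transition state of the tert-butyl member, -0.26 e, is more negative than that at the transition state of the dimethoxyboryl member, -0.22 e.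

Where does the step end? In the computed energies, the reaction energy in electronic energy between the separate, relaxed molecules of the two sides at ωB97M-V/def2-TZVP//B3LYP-D3(BJ)/def2-SVP in the gas phase for the tert-butyl member, -110.3 kcal/mol, and that for the dimethoxyboryl member, -109.6 kcal/mol, are about the same.

Does the charge on C1 go along with the barrier?

In this pair the lower barrier in electronic energy above the separated molecules at ωB97M-V/def2-TZVP//B3LYP-D3(BJ)/def2-SVP in the gas phase goes with the less negative charge on C1 at the transition state.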